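`Cl/[CH:4]=[CH:2]\[CH:7]=[CH2:6].FC[CH:1]=[O:8]`

Look at what sits on the reacting atoms. C4, one end of the diene, carries the chlorine, while C6, the other end, is a bare methylene end. C1 is the carbonyl carbon of the aldehyde and carries the fluoromethyl group, and O8 is its oxygen. Here is the step as drawn: `Cl/[CH:4]=[CH:2]\[CH:7]=[CH2:6].FC[CH:1]=[O:8]>>FC[C@H:1]1[C@@H:4](Cl)[CH:2]=[CH:7][CH2:6][O:8]1`. As drawn, from left to right, this step is a hetero-Diels-Alder reaction of a diene with a heterodienophile.

What must change? C4-C1 and C6-O8 form, so the product has a ring of six atoms: C1, C4, C2, C7, C6 and O8. C1-O8 drops to a single bond, C4-C2 and C7-C6 drop to single bonds, and C2-C7 rises to a double bond.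

How high should the barrier be? The forecaster reasoned that a strong carbonyl pi bond would make the aldehyde a weaker partner than an activated alkene. It expected the fluoromethyl group to help a little with the bonding between C4 and C1. The forecaster expected the chlorine to push the barrier up, and it expected that push to come partly from a mild deactivation of the diene terminus. And the overall energy? The forecaster reasoned that the exchange of pi bonds for sigma bonds should run clearly downhill. It expected a smaller gain than in an all-carbon case from so strong a carbonyl pi bond.

Now to the calculation, and you need its convention: unless the sentence names something else, read every energy as electronic energy at ωB97M-V/def2-TZVP on geometries from B3LYP-D3(BJ)/def2-SVP in the gas phase and every barrier as measured from the separated molecules. On that footing the saddle point stands at a 29.7 kcal/mol barrier at ωB97M-V/def2-TZVP//B3LYP-D3(BJ)/def2-SVP in the gas phase, in electronic energy, above the separated molecules. The blind forecast of 25.0 kcal/mol for the barrier in electronic energy above the separated molecules at ωB97M-V/def2-TZVP//B3LYP-D3(BJ)/def2-SVP in the gas phase came out 4.7 kcal/mol too low.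

But which barrier do you mean? Keep the same saddle point and change the kind of energy. Zero-point energy brings you to a 32.3 kcal/mol barrier at ωB97M-V/def2-TZVP//B3LYP-D3(BJ)/def2-SVP in the gas phase, in electronic energy with zero-point energy, above the separated molecules. Next comes a 31.0 kcal/mol barrier at ωB97M-V/def2-TZVP//B3LYP-D3(BJ)/def2-SVP in the gas phase, in enthalpy, above the separated molecules.

The free energy of activation is the free-energy difference between the saddle point and its starting point at a given temperature and standard state, the quantity that enters the rate constant. Here you find a 46.1 kcal/mol barrier at ωB97M-V/def2-TZVP//B3LYP-D3(BJ)/def2-SVP in the gas phase, in free energy (harmonic, 1 atm), above the separated molecules. Treat the low modes differently and you have a 46.2 kcal/mol barrier at ωB97M-V/def2-TZVP//B3LYP-D3(BJ)/def2-SVP in the gas phase, in free energy (low modes after Grimme, 1 atm), above the separated molecules. What about the standard state? The calculation gives a 44.2 kcal/mol barrier at ωB97M-V/def2-TZVP//B3LYP-D3(BJ)/def2-SVP in the gas phase, in free energy (harmonic, 1 M), above the separated molecules. With both changes in place you reach a 44.3 kcal/mol barrier at ωB97M-V/def2-TZVP//B3LYP-D3(BJ)/def2-SVP in the gas phase, in free energy (low modes after Grimme, 1 M), above the separated molecules.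

Go back to electronic energy and vary the level instead. Level after level on the same structures (the saddle point and the minima on both sides, from B3LYP-D3(BJ)/def2-SVP), the barrier in electronic energy above the separated molecules in the gas phase reads 22.7 kcal/mol at B3LYP-D3(BJ)/def2-SVP, 25.3 kcal/mol at PBE0-D3(BJ)/def2-TZVP, 27.9 kcal/mol at ωB97X-D/def2-SVP, 32.4 kcal/mol at ωB97X-D/def2-TZVP and 29.7 kcal/mol at ωB97M-V/def2-TZVP. How far does each sit from the level of the geometry? To begin with, set against B3LYP-D3(BJ)/def2-SVP, PBE0-D3(BJ)/def2-TZVP//B3LYP-D3(BJ)/def2-SVP raises the barrier, counted from the separated molecules, by 2.6 kcal/mol; both barriers are in electronic energy in the gas phase. Next, set against B3LYP-D3(BJ)/def2-SVP, ωB97X-D/def2-SVP//B3LYP-D3(BJ)/def2-SVP raises the barrier, counted from the separated molecules, by 5.2 kcal/mol; both barriers are in electronic energy in the gas phase. And finally, set against B3LYP-D3(BJ)/def2-SVP, ωB97X-D/def2-TZVP//B3LYP-D3(BJ)/def2-SVP raises the barrier, counted from the separated molecules, by 9.7 kcal/mol; both barriers are in electronic energy in the gas phase.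

What does a continuum solvent do? Going from the gas phase to a conductor-like polarizable continuum model of acetonitrile at B3LYP-D3(BJ)/def2-SVP, in electronic energy, raises the barrier, counted from the separated molecules, by 1.9 kcal/mol. Then, going from the gas phase to the SMD (solvation model based on density) continuum model of acetonitrile at B3LYP-D3(BJ)/def2-SVP, in electronic energy, raises the barrier, counted from the separated molecules, by 1.6 kcal/mol. For the other solvent, going from the gas phase to a conductor-like polarizable continuum model of toluene at B3LYP-D3(BJ)/def2-SVP, in electronic energy, raises the barrier, counted from the separated molecules, by 1.1 kcal/mol. Lastly, going from the gas phase to the SMD (solvation model based on density) continuum model of toluene at B3LYP-D3(BJ)/def2-SVP, in electronic energy, moves the barrier, counted from the separated molecules, by 0.9 kcal/mol: the two values count as about the same.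

Where does the step lead? The path ends at a -28.7 kcal/mol reaction energy at ωB97M-V/def2-TZVP//B3LYP-D3(BJ)/def2-SVP in the gas phase, in electronic energy, between the minima at the two ends of the path. You also get a -25.8 kcal/mol reaction energy at B3LYP-D3(BJ)/def2-SVP in the gas phase, in electronic energy, between the minima at the two ends of the path. The calculation adds a -29.3 kcal/mol reaction energy at ωB97M-V/def2-TZVP//B3LYP-D3(BJ)/def2-SVP in the gas phase, in electronic energy, between the separate, relaxed molecules of the two sides. The blind forecast of -21.0 kcal/mol for the reaction energy in electronic energy between the separate, relaxed molecules of the two sides at ωB97M-V/def2-TZVP//B3LYP-D3(BJ)/def2-SVP in the gas phase came out 8.3 kcal/mol too high. The path computed for this step runs through the exo saddle point, though the endo one is lower in energy.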